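`C[CH:8]=[C:3]=O.CC=[C:6]=[O:1]`

Let us start with what is drawn on the board. We have two copies of the same molecule, `CC=C=O`, each a cumulated chain with a methyl group on its outer carbon. In one copy the reacting atoms are C8, which bears a methyl group and a hydrogen, and its neighbour C3, which carries the oxygen. In the other copy they are C6 and its oxygen O1. The bond C8-C6 forms and the bond C3-O1 forms, so a four-membered lactone closes, `C/C=[C:6]1/[O:1][C:3](=O)[C@@H:8]1C`, with an exocyclic alkene on C6.

What would one expect from the structures alone? The forecaster reasoned that C8 would attack C6 as a nucleophile while O1 would close onto C3. It reasoned that charge separation should build up on the way, and that with nothing around to stabilise it the barrier should stay fairly high. The methyl group on C8 was expected to get in the way a little, and it was thought to compensate partly by donating electron density. For the reaction energy, the forecaster argued that trading two cumulated double bonds for two new single bonds and a lactone carbonyl should pay well, and that the small ring should take back part of the gain.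

Now we need a convention: barriers are counted from the separated molecules; unless something else is named they are given in electronic energy, in the gas phase, at ωB97M-V/def2-TZVP//B3LYP-D3(BJ)/def2-SVP. For this saddle point we then write down a barrier in electronic energy above the separated molecules at ωB97M-V/def2-TZVP//B3LYP-D3(BJ)/def2-SVP in the gas phase that comes to 21.5 kcal/mol. On that climb, the blind forecast of 27.0 kcal/mol for the barrier in electronic energy above the separated molecules at ωB97M-V/def2-TZVP//B3LYP-D3(BJ)/def2-SVP in the gas phase lies 5.5 kcal/mol over the calculated value. The energy of the lactone against the two starting molecules comes next: the blind forecast of -22.0 kcal/mol for the reaction energy in electronic energy between the separate, relaxed molecules of the two sides at ωB97M-V/def2-TZVP//B3LYP-D3(BJ)/def2-SVP in the gas phase lies 10.0 kcal/mol over the calculated value.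

We now walk through the kinds of energy for the same saddle point. With the vibrations in, going from electronic energy to electronic energy with zero-point energy at B3LYP-D3(BJ)/def2-SVP in the gas phase raises the barrier, counted from the separated molecules, by 1.8 kcal/mol. One step on, going from electronic energy to enthalpy at B3LYP-D3(BJ)/def2-SVP in the gas phase moves the barrier, counted from the separated molecules, by 0.7 kcal/mol, which counts as about the same. Then, going from electronic energy to free energy (harmonic, 1 atm) at B3LYP-D3(BJ)/def2-SVP in the gas phase raises the barrier, counted from the separated molecules, by 14.6 kcal/mol. The treatment after Grimme lets each vibration's entropy lie between that of a harmonic oscillator and that of a free rotor, closer to the rotor the softer the vibration, while zero-point energy and enthalpy stay harmonic. With it the calculation yields a barrier in free energy (low modes after Grimme, 1 atm) above the separated molecules at ωB97M-V/def2-TZVP//B3LYP-D3(BJ)/def2-SVP in the gas phase that comes to 36.2 kcal/mol. Changing the standard state of the harmonic value leaves us with a barrier in free energy (harmonic, 1 M) above the separated molecules at ωB97M-V/def2-TZVP//B3LYP-D3(BJ)/def2-SVP in the gas phase that comes to 34.2 kcal/mol.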